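Study note on one ring opening. What the forecaster could see: the drawn structures, the list of bonds that change, the level and the medium. What it could not see: any number from the calculation, neither an energy nor a length. I want the same starting point for myself, so structures first. The step as drawn: `CO[C:8]1=[CH:7][C:1](=O)[C@@H:2]1OC(C)(C)C>>CO/[C:8]([CH:7]=[C:1]=O)=[CH:2]/OC(C)(C)C`. As drawn, from left to right, this step is an electrocyclic ring opening of a cyclobutenone to a vinylketene.

The reactant is a four-membered ring. Walking round the drawing: C1 is the carbonyl carbon, C2 next to it carries one hydrogen and the tert-butoxy group, C8 carries the methoxy group, and C7 carries one hydrogen and closes back onto C1. C7 and C8 share the ring double bond. C1-C2 breaks and no new bond forms between separate atoms. In the product the chain runs C2, C8, C7, C1 and ends in the carbonyl oxygen. C1-C7 rises to a double bond, C8-C2 rises to a double bond, and C7-C8 drops to a single bond. The ketene end is then C1 with C7 and the oxygen, and the two ether oxygens stay where they were, on C2 and C8.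

The forecaster reasoned that the whole event should come down to stretching and twisting C1-C2. The forecaster mistakenly reasoned that the tert-butoxy group would rotate outward as the bond opens; the drawn product has that group cis to C7, which means inward rotation. On that mistaken premise it reasoned that the oxygen lone pair should feed into the breaking bond and the new C8-C2 double bond, and that this would lower the barrier relative to the parent ring. The methoxy group on C8 was expected to stabilise the closed ring through conjugation with the carbonyl, which would raise the barrier somewhat. The forecaster judged that the supposedly outward donor should win against this small stabilisation of the reactant, so it expected a barrier below that of the parent ring. For the geometry it expected the supposedly outward alkoxy group to shorten the stretch of C1-C2 at the saddle point relative to the parent ring. The transition state was expected to stand central between the two ends.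

Now the calculation. The saddle point on this path has a single imaginary frequency of 479i cm-1. The path has a single stage. Before any energy, the convention: unless something else is named, an energy here is an electronic energy at ωB97M-V/def2-TZVP on geometries from B3LYP-D3(BJ)/def2-SVP in the gas phase, and a barrier is counted from the minimum at the reactant end of the path. Opening the ring costs a barrier in electronic energy above the minimum at the reactant end of the path at ωB97M-V/def2-TZVP//B3LYP-D3(BJ)/def2-SVP in the gas phase that comes to 34.0 kcal/mol. The blind forecast of 24.0 kcal/mol for the barrier in electronic energy above the minimum at the reactant end of the path at ωB97M-V/def2-TZVP//B3LYP-D3(BJ)/def2-SVP in the gas phase came out 10.0 kcal/mol too low. For the step overall the calculation has a reaction energy of 4.9 kcal/mol in electronic energy between the minima at the two ends of the path at ωB97M-V/def2-TZVP//B3LYP-D3(BJ)/def2-SVP in the gas phase.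

Back to the bond that breaks. The calculation starts it at a C1-C2 distance of 1.58 Å at the reactant end of the path and has a C1-C2 distance of 2.16 Å at the transition state. The forecast of 2.10 Å for C1-C2 came out 0.06 Å too short, which counts as a hit.

For the rest of these notes, by bond order is meant the Wiberg bond order in the IAO basis, by charge the IAO charge, at B3LYP-D3(BJ)/def2-SVP. C1 holds 0.37 e on C1 at the reactant end of the path and then 0.42 e on C1 at the transition state. C2 holds 0.03 e on C2 at the reactant end of the path and then -0.07 e on C2 at the transition state.

How far have the bonds come at the saddle point? The structure there has C1-C7 with a bond order of 1.36, C8-C2 with a bond order of 1.25 and C7-C8 with a bond order of 1.29. Beside them stands C1-C2 with a bond order of 0.37. C1-C2 has covered 61% of the way to its product bond order. The blind forecast that the transition state would be central does not hold: the saddle point is late.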